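The forecaster saw the drawn structures, the bonds that change, the level and the medium, and it saw no number from the calculation. The step as drawn is `O=[c:9]1[o:4][c:2](-c2ccc(-c3cccc(F)c3)s2)[n:5][s:6]1>>O=[C:9]=[O:4].Fc1cccc(-c2ccc([C:2]#[N+:5][S-:6])s2)c1`. The step drawn here, read from left to right, is a loss of carbon dioxide from a 1,3,4-oxathiazol-2-one to a nitrile sulfide.

The ring is five-membered. Going round it, the atoms are C9, O4, C2, N5 and S6, and S6 closes back onto C9. C9 bears the carbonyl oxygen. C2 bears a thiophene ring that carries a fluorophenyl group. C2-O4 and S6-C9 break. C9 then leaves with O4 and the carbonyl oxygen as carbon dioxide, and C2, N5 and S6 stay behind as a chain, with a triple bond drawn between C2 and N5.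

The forecaster reasoned that carbon dioxide would be a very stable molecule to release. It reasoned that the new triple bond between C2 and N5 would help as well. The forecaster thought that the nitrile sulfide fragment would be a high-energy dipole and that this would offset those gains. It reasoned that conjugation from the aryl group on C2 should ease the change at C2 and N5 and bring the barrier down slightly. The forecaster judged the height of the barrier from that balance.

The forecaster pictured S6-C9 as a long, weak link whose sulfur would readily take the electron pair. It pictured C2-O4 as a shorter, partly delocalized bond of the ester type. It expected S6-C9 to stretch considerably more than C2-O4 at the transition state. It guessed a length for each of the two. The forecaster reasoned that high-energy products and a nitrile that had to become nearly linear would push the transition state past the midpoint. It reasoned that carbon dioxide would still be bent at that point. It concluded that the transition state should be central.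

Now the computed path. The path runs in one stage. Take the carbon-oxygen ring bond, where the optimised structures have a C2-O4 distance of 1.37 Å at the reactant end of the path and a C2-O4 distance of 2.04 Å at the transition state. The forecast of 1.85 Å for C2-O4 was 0.19 Å too short. The sulfur-carbon ring bond has an S6-C9 distance of 1.79 Å at the reactant end of the path and an S6-C9 distance of 2.20 Å at the transition state. The forecast of 2.35 Å for S6-C9 was 0.15 Å too long, which counts as a hit. But the forecast that S6-C9 would stretch considerably more than C2-O4 does not hold: C2-O4 stretches more.

How much of each bond is left at that point? Charges are IAO charges and bond orders are Wiberg bond orders in the IAO basis, at B3LYP-D3(BJ)/def2-SVP. The breaking bonds show a C2-O4 bond order of 0.27 at the transition state and an S6-C9 bond order of 0.52. The same structure carries a C2-N5 bond order of 2.18 and a C9-O4 bond order of 1.54.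

Next come the carbon and the ring oxygen of the departing unit. They start with a charge of 0.37 e on C9 at the reactant end of the path and a charge of -0.30 e on O4. The transition state brings a charge of 0.52 e on C9 at the transition state and a charge of -0.43 e on O4.

How far along is the structure? C2-O4 has covered 74% of the way to its product bond order, and S6-C9 has covered 50% of the way to its product bond order. The two breaking bonds have made 62% of their change in bond order on average, with a synchronicity of 0.81 at the transition state. The blind forecast that the transition state would be central does not hold: the transition state is late. At the transition state, C2-O4 is further along than S6-C9, and along the path C2-O4 changes before S6-C9. The saddle point has a single imaginary frequency of 425i cm-1, and of the stretching of the two breaking bonds in the imaginary mode, C2-O4 makes up 59%.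

The energy comes next. Barriers are counted from the reactant at its lowest located minimum; unless something else is named they are given in electronic energy, in the gas phase, at PBE0-D3(BJ)/def2-TZVP//B3LYP-D3(BJ)/def2-SVP. Between the two sides the calculation has a 20.5 kcal/mol reaction energy in electronic energy between the separate, relaxed molecules of the two sides at PBE0-D3(BJ)/def2-TZVP//B3LYP-D3(BJ)/def2-SVP in the gas phase. For the climb itself, the barrier in electronic energy above the reactant at its lowest located minimum in the gas phase, always with the saddle point and the minima on both sides as optimised at B3LYP-D3(BJ)/def2-SVP, comes to 34.0 kcal/mol at B3LYP-D3(BJ)/def2-SVP, 34.7 kcal/mol at B3LYP-D3(BJ)/6-31G(d), 41.0 kcal/mol at M06-2X/def2-TZVP, 38.9 kcal/mol at ωB97X-D/6-311+G(d,p) and 41.3 kcal/mol at PBE0-D3(BJ)/def2-TZVP. The blind forecast of 33.0 kcal/mol for the barrier in electronic energy above the reactant at its lowest located minimum at PBE0-D3(BJ)/def2-TZVP//B3LYP-D3(BJ)/def2-SVP in the gas phase was 8.3 kcal/mol too low.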